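Three groups stand on or next to the reacting atoms in the structures as drawn: an ethyl group on one molecule, and a bromine atom and an aldehyde group on the other: `CC[C:4]([CH:8]=[CH2:2])=[CH2:9].O=C[C:3](Br)=[CH2:6]>>CC[C:4]1=[CH:8][CH2:2][CH2:6][C@:3](Br)(C=O)[CH2:9]1`. As drawn, from left to right, this step is a Diels-Alder reaction. The diene is an open chain of four carbons, C9, C4, C8 and C2, with the double bonds C4-C9 and C2-C8 joined through the single bond C8-C4. The ethyl group stands on C4, an inner carbon of that chain. C8, the other inner carbon, bears one hydrogen, and C9 and C2 are the two methylene ends. The partner has one carbon-carbon double bond, C6-C3. C6 is a methylene end. C3 carries both the bromine atom and the aldehyde group, and that substituted carbon is itself a reacting atom. Two bonds form, both between the two molecules. C2-C6 forms between the methylene end remote from the ethyl group and the methylene end of the partner. C9-C3 forms between the methylene end attached to C4 and the carbon bearing bromine and the aldehyde group. C8-C4 rises to a double bond. C2-C8 drops to a single bond, C4-C9 drops to a single bond and C6-C3 drops to a single bond. The product has a new ring of six carbons. Its ring double bond joins C8 to C4, which bears the ethyl group, and C3 is a ring stereocentre bearing bromine and the aldehyde group. The transition state is endo, with the aldehyde's carbonyl group s-cis to the C6-C3 double bond, and at the saddle point the reacting atoms C2, C8, C4, C9, C3 and C6 form a ring of six atoms. Barriers from the separated molecules, in electronic energy, in the gas phase, on geometries optimised at B3LYP-D3(BJ)/def2-SVP. At B3LYP-D3(BJ)/def2-SVP this step's barrier is 6.4 kcal/mol, at B3LYP-D3(BJ)/def2-TZVP 10.6 kcal/mol: a move by +4.2 kcal/mol. The class's own record, 3,831 steps computed alike: a median move of +4.1 kcal/mol, eight of ten from +3.3 kcal/mol to +5.1 kcal/mol: this step lies inside that span. A next step of this class computed alike: its barrier at B3LYP-D3(BJ)/def2-SVP plus the class's median, give or take 1.0 kcal/mol, is what to expect at B3LYP-D3(BJ)/def2-TZVP: it held in eight of ten or more of these steps. Tried on this step: 10.5 kcal/mol expected, 10.6 kcal/mol found at B3LYP-D3(BJ)/def2-TZVP: off by 0.1 kcal/mol, inside the allowance.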